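In `CC[O:6][C:5]1(CCC(C)C)[N:1]=[N:8]1` a three-membered ring holds one carbon and two nitrogens joined by a double bond. The ring carbon C5 bears the oxygen O6 of an ethoxy group and a branched five-carbon chain, while N1 and N8 carry nothing beyond the ring. The step is drawn as `CC[O:6][C@:5]1(CCC(C)C)[N:1]=[N:8]1>>CC[O:6][C:5]CCC(C)C.[N:1]#[N:8]`. C5-N1 and C5-N8 break, N1 and N8 leave as dinitrogen, and C5 remains with O6 and the chain alone. The step drawn here, read from left to right, is a loss of dinitrogen from a diazirine to a carbene.

How high is the saddle point between these two ends? Does that height stay one number when the kind of energy changes? From which minimum does the count begin? And where does the step end in energy?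

For the energies of this step, unless something else is named, an energy here is an electronic energy at ωB97M-V/def2-TZVP on geometries from B3LYP-D3(BJ)/def2-SVP in the gas phase, and a barrier is counted from the reactant at its lowest located minimum. The calculation places the saddle point at a 28.6 kcal/mol barrier above the reactant at its lowest located minimum, in electronic energy at ωB97M-V/def2-TZVP//B3LYP-D3(BJ)/def2-SVP in the gas phase. With zero-point energy the figure becomes a 26.5 kcal/mol barrier above the reactant at its lowest located minimum, in electronic energy with zero-point energy at ωB97M-V/def2-TZVP//B3LYP-D3(BJ)/def2-SVP in the gas phase. Enthalpy gives a 26.8 kcal/mol barrier above the reactant at its lowest located minimum, in enthalpy at ωB97M-V/def2-TZVP//B3LYP-D3(BJ)/def2-SVP in the gas phase. Free energy brings a 26.1 kcal/mol barrier above the reactant at its lowest located minimum, in free energy (harmonic, 1 atm) at ωB97M-V/def2-TZVP//B3LYP-D3(BJ)/def2-SVP in the gas phase. The treatment of the low modes then yields a 26.0 kcal/mol barrier above the reactant at its lowest located minimum, in free energy (low modes after Grimme, 1 atm) at ωB97M-V/def2-TZVP//B3LYP-D3(BJ)/def2-SVP in the gas phase.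

One more choice remains within free energy. The standard state of a free energy for a dissolved species is the reference concentration at which that species is counted. On the molar scale the harmonic treatment gives a 26.1 kcal/mol barrier above the reactant at its lowest located minimum, in free energy (harmonic, 1 M) at ωB97M-V/def2-TZVP//B3LYP-D3(BJ)/def2-SVP in the gas phase. The low-mode treatment on that scale gives a 26.0 kcal/mol barrier above the reactant at its lowest located minimum, in free energy (low modes after Grimme, 1 M) at ωB97M-V/def2-TZVP//B3LYP-D3(BJ)/def2-SVP in the gas phase.

The place where the count starts is the next matter. The path has a starting point of its own, the minimum at its reactant end. Counted from there, the saddle point stands at a 29.3 kcal/mol barrier above the minimum at the reactant end of the path, in electronic energy at ωB97M-V/def2-TZVP//B3LYP-D3(BJ)/def2-SVP in the gas phase.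

That leaves the far end of the path. The step has a reaction energy between the minima at the two ends of the path, in electronic energy at B3LYP-D3(BJ)/def2-SVP in the gas phase that comes to 3.3 kcal/mol. The same path shows a reaction energy between the minima at the two ends of the path, in electronic energy at ωB97M-V/def2-TZVP//B3LYP-D3(BJ)/def2-SVP in the gas phase that comes to -2.0 kcal/mol.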